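In `C[C:4](C)=[N+:7]=[N-:2].CCC[C:6]#[C:8]C>>CCC[C:6]1=[C:8](C)[C:4](C)(C)[N:7]=[N:2]1`, the diazo carbon C4 carries two methyl groups, the terminal nitrogen N2 carries no substituent, the alkyne carbon C8 bears a methyl group and the alkyne carbon C6 bears a propyl chain. The step drawn here, read from left to right, is a 1,3-dipolar cycloaddition of a diazo compound to an alkyne. The new bonds are C4-C8 and N2-C6, and the ring they close in the product has five atoms. C4-N7 drops to a single bond, and the triple bond between C6 and C8 is left as a ring double bond.

The forecaster reasoned that an alkyne bearing only a methyl group and a propyl chain offers no activation. It expected the orbital gap between the partners to stay wide and the barrier to be raised by it. It thought that the methyl groups on C4 and C8 would meet at the forming C4-C8 bond and raise the barrier further. For the overall energy change, the forecaster reasoned that a pi bond of the triple bond is weak relative to two sigma bonds and that the step should be exothermic. It expected the quaternary carbon C4 and the ring to temper that gain.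

Before any value can be weighed, the convention needs stating: unless something else is named, barriers are counted from the separated molecules and given in electronic energy, in the gas phase, at ωB97M-V/def2-TZVP//B3LYP-D3(BJ)/def2-SVP. The calculation finds a barrier of 15.8 kcal/mol above the separated molecules, in electronic energy at ωB97M-V/def2-TZVP//B3LYP-D3(BJ)/def2-SVP in the gas phase. The blind forecast of 20.0 kcal/mol for the barrier in electronic energy above the separated molecules at ωB97M-V/def2-TZVP//B3LYP-D3(BJ)/def2-SVP in the gas phase lies 4.2 kcal/mol over the calculated value.

One saddle point carries several correct values, and the first entry beside that figure is a barrier of 16.7 kcal/mol above the separated molecules, in electronic energy with zero-point energy at ωB97M-V/def2-TZVP//B3LYP-D3(BJ)/def2-SVP in the gas phase. The next rung carries a barrier of 16.1 kcal/mol above the separated molecules, in enthalpy at ωB97M-V/def2-TZVP//B3LYP-D3(BJ)/def2-SVP in the gas phase. Passing to free energy brings a barrier of 29.9 kcal/mol above the separated molecules, in free energy (harmonic, 1 atm) at ωB97M-V/def2-TZVP//B3LYP-D3(BJ)/def2-SVP in the gas phase. The low-mode treatment turns this into a barrier of 30.1 kcal/mol above the separated molecules, in free energy (low modes after Grimme, 1 atm) at ωB97M-V/def2-TZVP//B3LYP-D3(BJ)/def2-SVP in the gas phase. A standard state is the reference concentration at which each species is taken in a free energy, and for dissolved molecules that reference is the molar one. Changing to that reference gives a barrier of 28.0 kcal/mol above the separated molecules, in free energy (harmonic, 1 M) at ωB97M-V/def2-TZVP//B3LYP-D3(BJ)/def2-SVP in the gas phase. The low-mode counterpart on the same reference is a barrier of 28.2 kcal/mol above the separated molecules, in free energy (low modes after Grimme, 1 M) at ωB97M-V/def2-TZVP//B3LYP-D3(BJ)/def2-SVP in the gas phase.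

The count need not begin with the partners apart, since the reactant end of the path is a minimum of its own. From that complex the calculation has a barrier of 18.9 kcal/mol above the complex of the two partners, in electronic energy at ωB97M-V/def2-TZVP//B3LYP-D3(BJ)/def2-SVP in the gas phase. The free-energy entry from the same zero is a barrier of 23.9 kcal/mol above the complex of the two partners, in free energy (harmonic, 1 atm) at ωB97M-V/def2-TZVP//B3LYP-D3(BJ)/def2-SVP in the gas phase. Counted from the complex of the two partners the barrier in electronic energy at B3LYP-D3(BJ)/def2-SVP in the gas phase is 4.5 kcal/mol higher than counted from the separated molecules. The depth of the complex is no sharp number here: in a double-zeta basis close partners borrow each other's basis functions, and that lowers both the complex and the transition state by a few kcal/mol against the separated molecules.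

The path ends with a -54.5 kcal/mol reaction energy between the minima at the two ends of the path, in electronic energy at ωB97M-V/def2-TZVP//B3LYP-D3(BJ)/def2-SVP in the gas phase. The geometry method yields a -48.6 kcal/mol reaction energy between the minima at the two ends of the path, in electronic energy at B3LYP-D3(BJ)/def2-SVP in the gas phase. The two sides show a -59.8 kcal/mol reaction energy between the separate, relaxed molecules of the two sides, in electronic energy at ωB97M-V/def2-TZVP//B3LYP-D3(BJ)/def2-SVP in the gas phase. The blind forecast of -45.0 kcal/mol for the reaction energy in electronic energy between the separate, relaxed molecules of the two sides at ωB97M-V/def2-TZVP//B3LYP-D3(BJ)/def2-SVP in the gas phase lies 14.8 kcal/mol over the calculated value.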